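We begin with what the forecaster could see: the structures, the bonds that change, the level, the medium. It could see no number of the calculation. Here is the drawing on our board: `CO[B:6](OC)[CH2:2]/[CH:7]=[CH:8]/Cl.c1csc([CH:9]=[O:1])c1>>CO[B:6](OC)[O:1][C@H:9](c1cccs1)[C@H:8](Cl)[CH:7]=[CH2:2]`. The step drawn here, read from left to right, is an allylboration of an aldehyde. Partner A is `CO[B:6]([CH2:2]/[CH:7]=[CH:8]/Cl)OC`, which bears C2, B6, C7 and C8, and partner B is `[O:1]=[CH:9]c1cccs1`, which bears O1 and C9.

Let us walk through the drawing slowly. In partner A the boron B6 carries two methoxy groups and the methylene C2. C2 is joined to C7, a double bond links C7 to C8, and C8 bears the chlorine. In partner B the carbon C9 stands on a thiophene ring and is double-bonded to O1. Across the arrow, C8-C9 forms, B6-O1 forms and C2-B6 breaks. C7-C2 rises to a double bond, C8-C7 drops to a single bond, and O1-C9 drops to a single bond. The reacting atoms form a ring of six atoms, a chair.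

Now we follow the forecaster through these structures. The forecaster reasoned that the two methoxy groups would donate into the empty boron orbital, and that this would keep the oxygen coordination from running too far. The forecaster reasoned that the chlorine on C8 would draw electron density from the attacking end and slow the new carbon-carbon bond somewhat. It thought that the thiophene ring would make C9 a slightly less hungry electrophile. The forecaster argued that a bimolecular step would add an entropic penalty to the electronic barrier, and it judged that these effects would fix its figure for the free-energy barrier. The forecaster expected an oxygen-boron contact inside bonding distance and longer than in the product. It expected C2-B6 to stretch only slightly. The forecaster concluded that the transition state would be early, since the reaction should run strongly downhill and the breaking bond should stay short.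

So we turn to the barrier. Unless something else is named, an energy here is a free energy (low modes after Grimme, 1 atm) at ωB97M-V/def2-TZVP on geometries from B3LYP-D3(BJ)/def2-SVP in the gas phase, and a barrier is counted from the separated molecules. We write down the electronic figure to start with: the calculation gives a 2.6 kcal/mol barrier in electronic energy above the separated molecules at B3LYP-D3(BJ)/def2-SVP in the gas phase. Next comes a 28.0 kcal/mol barrier in free energy (low modes after Grimme, 1 atm) above the separated molecules at ωB97M-V/def2-TZVP//B3LYP-D3(BJ)/def2-SVP in the gas phase. The blind forecast of 22.0 kcal/mol for the barrier in free energy (low modes after Grimme, 1 atm) above the separated molecules at ωB97M-V/def2-TZVP//B3LYP-D3(BJ)/def2-SVP in the gas phase lies 6.0 kcal/mol under the calculated value. For the step as a whole we note a reaction energy in free energy (low modes after Grimme, 1 atm) between the separate, relaxed molecules of the two sides at ωB97M-V/def2-TZVP//B3LYP-D3(BJ)/def2-SVP in the gas phase that comes to -22.7 kcal/mol.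

What do the partners pay in shape? Partner A demands 53.3 kcal/mol of electronic energy to distort partner A into its transition-state shape at B3LYP-D3(BJ)/def2-SVP in the gas phase. Partner B demands 15.2 kcal/mol of electronic energy to distort partner B into its transition-state shape at B3LYP-D3(BJ)/def2-SVP in the gas phase. Against those two stands an electronic interaction energy of -65.8 kcal/mol between the two distorted partners at the transition state at B3LYP-D3(BJ)/def2-SVP in the gas phase.

Now we put the distances on the board, one bond at a time. For the contact to boron the computed path has B6-O1 measuring 1.37 Å at the product end of the path and B6-O1 measuring 1.50 Å at the transition state. The forecast of 1.62 Å for B6-O1 is 0.12 Å longer than the calculated value and counts as a hit. The bond that breaks shows C2-B6 measuring 1.59 Å at the reactant end of the path and C2-B6 measuring 1.84 Å at the transition state. The forecast of 1.72 Å for C2-B6 is 0.12 Å shorter than the calculated value and counts as a hit. The remaining bond shows C8-C9 measuring 2.19 Å and C8-C9 measuring 1.55 Å at the product end of the path.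

How far has each bond come? By bond order is meant the Wiberg bond order in the IAO basis, by charge the IAO charge, at B3LYP-D3(BJ)/def2-SVP. The three bonds that form or break show B6-O1 with a bond order of 0.78 at the transition state, C2-B6 with a bond order of 0.54 and C8-C9 with a bond order of 0.35. The chain of partner A shows C7-C2 with a bond order of 1.34 and C8-C7 with a bond order of 1.43, and the carbonyl shows O1-C9 with a bond order of 1.27.

The charges deserve a line as well, each atom in its pair. Oxygen carries a charge of -0.41 e on O1 at the reactant end of the path and a charge of -0.34 e on O1 at the transition state. The carbonyl carbon carries a charge of 0.25 e on C9 at the reactant end of the path and a charge of 0.16 e on C9 at the transition state. Boron carries a charge of 0.50 e on B6 at the reactant end of the path and a charge of 0.50 e on B6 at the transition state.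

Then the course of the path. The path runs in one stage. On the sequence, along the path C2-B6 lags behind B6-O1, and along the path C2-B6 and C8-C9 change together. We can put the bonds on a common scale of progress. B6-O1 has covered 70% of the way to its product bond order at the transition state, and C2-B6 has covered 42% of the way to its product bond order. For the carbon-carbon contact, C8-C9 has covered 37% of the way to its product bond order. On average the three forming and breaking bonds stand at 50% of their change in bond order. The blind forecast that the transition state would be early does not hold: this is a central transition state.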